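The question is which bonds change in the step `O=c1o[cH:8][c:9](-c2ccccc2)[cH:5][cH:1]1.Cl[C:2]#[CH:6]>>O=C1O[C@H:8]2[C:9](c3ccccc3)=[CH:5][C@@H:1]1[C:2](Cl)=[CH:6]2`, how high the barrier stands and how the path runs.

In the pyrone ring, C8 is bonded to the ring oxygen and carries a hydrogen, C9 carries the phenyl group, C5 carries a hydrogen, and C1 is bonded to the carbonyl carbon. On the alkyne, C2 carries the chlorine and C6 carries a hydrogen. Two bonds form, C1-C2 and C8-C6. In the drawn product, C5-C9 rises to a double bond, C1-C5 and C9-C8 drop to single bonds, and C2-C6 drops to a double bond. The step drawn here, read from left to right, is a Diels-Alder reaction of a 2-pyrone with an alkyne.

From these structures one would expect the chain of C8, C9, C5 and C1 to add across the triple bond. The forecaster pictured a single transition state and no hidden intermediate, so the path should run in one stage. The forecaster mistook C8 for the nucleophilic terminus, which in this pyrone is C1, and reasoned that C6 would be the accessible one. It reasoned that the phenyl group on C9 would stabilise the allylic fragment. On that reasoning C8-C6 should change ahead of C1-C2, and the forecaster expected C1-C2 to lag between two carbons that it took to be somewhat electron-poor, probably wrongly for C1, the more electron-rich end of the diene. The forecaster argued that bending the alkyne and giving up the conjugation of the pyrone ring would cost energy, and it guessed its barrier from that cost. The forecaster judged that this loss would partly offset the energy released in forming the bridge, and it expected a central transition state.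

Now to the calculation: what follows is electronic energy at B3LYP-D3(BJ)/def2-SVP in the gas phase wherever nothing else is named, with each barrier counted from the complex of the two partners. Charges are IAO charges and bond orders are Wiberg bond orders in the IAO basis.

The atoms to look at are C1 and C2, and C8 and C6. 2% into the stretch of the path in which the bonds change, the electronic energy at B3LYP-D3(BJ)/def2-SVP in the gas phase stands at 13.6 kcal/mol above the complex of the two partners; C1-C2 is 2.74 Å long (bond order 0.04), C8-C6 is 2.52 Å long (0.07).

Where does the transition state lie? The transition state lies at 36% of the stretch of the path in which the bonds change. For that saddle point the calculation finds a barrier in electronic energy above the complex of the two partners at ωB97M-V/def2-TZVP//B3LYP-D3(BJ)/def2-SVP in the gas phase that comes to 26.6 kcal/mol. Beside it stands a barrier in electronic energy above the complex of the two partners at B3LYP-D3(BJ)/def2-SVP in the gas phase that comes to 23.9 kcal/mol. The blind forecast of 28.0 kcal/mol for the barrier in electronic energy above the complex of the two partners at B3LYP-D3(BJ)/def2-SVP in the gas phase was 4.1 kcal/mol too high.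

How far have the bond changes come at that saddle point? The blind forecast that the transition state would be central does not hold: judged by how far the bond changes have come at the transition state, 31% on average (under 40% early, over 60% late), the transition state is early; the per cent of the stretch says where it lies on the way, which is another measure.

Do C8-C6 and C1-C2 change together or one after the other? C8-C6 reaches half of its change at 45% of the stretch of the path in which the bonds change; C1-C2 reaches half of its change at 55% of that stretch. As to the sequence, the blind forecast that C8-C6 would change before C1-C2 along the path has the numbers leaning in its favour: they put C8-C6 ahead, though not by enough on every measure for a firm call. Concerning the shape of the path, the forecast that the path would run in one stage holds: along the path the bonds change in one stage.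

The same atom pairs come up again further along, C1 with C2 and C8 with C6. 76% into the stretch of the path in which the bonds change, the electronic energy at B3LYP-D3(BJ)/def2-SVP in the gas phase stands at 4.8 kcal/mol below the complex of the two partners; C1-C2 is 1.95 Å long (bond order 0.73), C8-C6 is 1.72 Å long (0.86). The point at 76% of that stretch is not the path's end: its energy stands 34.8 kcal/mol above the minimum at the product end of the path. The calculation gives a reaction energy in electronic energy between the minima at the two ends of the path at B3LYP-D3(BJ)/def2-SVP in the gas phase that comes to -39.6 kcal/mol.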